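`C[N:6]1[C:1](=[O:5])[C:3](=O)[C:9](Cl)=[C:2]1c1c(F)c(F)c(F)c(F)c1F`

The ring of the reactant has five atoms: N6, C1, C3, C9 and C2. N6 carries a methyl group, C1 and C3 are neighbouring carbonyl carbons, C9 carries a chlorine, and C2 carries a pentafluorophenyl group and is drawn double-bonded to C9. The reaction as drawn is `C[N:6]1[C:1](=[O:5])[C:3](=O)[C:9](Cl)=[C:2]1c1c(F)c(F)c(F)c(F)c1F>>C/[N:6]=[C:2](\c1c(F)c(F)c(F)c(F)c1F)[C:9](Cl)=[C:3]=O.[C-:1]#[O+:5]`. The step drawn here, read from left to right, is a loss of carbon monoxide from a pyrrole-2,3-dione to an imidoylketene. In the products C1 is bonded to O5 alone. The bonds N6-C1 and C1-C3 both break in this step. In the open chain that remains, N6-C2 rises to a double bond and C3-C9 rises to a double bond, while C9-C2 drops to a single bond.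

From the structures one would expect a single opening of the ring in which C1 leaves with both of its ring bonds breaking at once. The forecaster reasoned that the lone pair on N6 would flow into the forming imine bond and ease the saddle point. The forecaster argued that the two adjacent carbonyls would lower the price of breaking the ring. The forecaster mistakenly judged that the chlorine on C9 would stabilize the ketene through polarization and mild conjugation, whereas chlorine is known to destabilize ketenes. It reasoned that two sigma bonds would still have to break in one step and that the triple bond would form late. The forecaster reasoned that the products would gain the triple bond and a conjugated chain at the price of two sigma bonds, and it concluded that they would lie above the reactant.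

From here on, the level is ωB97M-V/def2-TZVP//B3LYP-D3(BJ)/def2-SVP in the gas phase and the energies are given in electronic energy, unless something else is named; a barrier is counted from the reactant at its lowest located minimum. In the calculation, reaching the saddle point takes a barrier in electronic energy above the reactant at its lowest located minimum at ωB97M-V/def2-TZVP//B3LYP-D3(BJ)/def2-SVP in the gas phase that comes to 45.6 kcal/mol. The blind forecast of 33.0 kcal/mol for the barrier in electronic energy above the reactant at its lowest located minimum at ωB97M-V/def2-TZVP//B3LYP-D3(BJ)/def2-SVP in the gas phase was 12.6 kcal/mol too low.

The geometries can now be kept while the level of the energy is varied. With the saddle point and the minima on both sides kept as optimised at B3LYP-D3(BJ)/def2-SVP, the barrier in electronic energy above the reactant at its lowest located minimum in the gas phase comes to 48.2 kcal/mol at B3LYP-D3(BJ)/def2-SVP, 45.5 kcal/mol at M06-2X/6-311+G(d,p), 46.1 kcal/mol at M06-2X/def2-TZVP, 49.1 kcal/mol at ωB97X-D/6-311+G(d,p) and 45.6 kcal/mol at ωB97M-V/def2-TZVP. Taken one at a time, the shifts start from the geometry's own level: in electronic energy in the gas phase, the change from B3LYP-D3(BJ)/def2-SVP to M06-2X/6-311+G(d,p)//B3LYP-D3(BJ)/def2-SVP lowers the barrier, counted from the reactant at its lowest located minimum, by 2.7 kcal/mol. In electronic energy in the gas phase, the change from B3LYP-D3(BJ)/def2-SVP to M06-2X/def2-TZVP//B3LYP-D3(BJ)/def2-SVP lowers the barrier, counted from the reactant at its lowest located minimum, by 2.1 kcal/mol, while in electronic energy in the gas phase, the change from B3LYP-D3(BJ)/def2-SVP to ωB97X-D/6-311+G(d,p)//B3LYP-D3(BJ)/def2-SVP moves the barrier, counted from the reactant at its lowest located minimum, by 0.9 kcal/mol, which counts as about the same.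

The last variation is the medium, with two continuum models for each of two solvents. Going from the gas phase to a conductor-like polarizable continuum model of acetonitrile at B3LYP-D3(BJ)/def2-SVP, in electronic energy, raises the barrier, counted from the reactant at its lowest located minimum, by 4.9 kcal/mol, and going from the gas phase to the SMD (solvation model based on density) continuum model of acetonitrile at B3LYP-D3(BJ)/def2-SVP, in electronic energy, raises the barrier, counted from the reactant at its lowest located minimum, by 6.9 kcal/mol. For the second solvent, going from the gas phase to a conductor-like polarizable continuum model of toluene at B3LYP-D3(BJ)/def2-SVP, in electronic energy, raises the barrier, counted from the reactant at its lowest located minimum, by 2.6 kcal/mol, and going from the gas phase to the SMD (solvation model based on density) continuum model of toluene at B3LYP-D3(BJ)/def2-SVP, in electronic energy, raises the barrier, counted from the reactant at its lowest located minimum, by 4.5 kcal/mol.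

The step ends in the open chain and carbon monoxide. The path closes with a 30.9 kcal/mol reaction energy in electronic energy between the minima at the two ends of the path at ωB97M-V/def2-TZVP//B3LYP-D3(BJ)/def2-SVP in the gas phase. The two minima also show a 39.9 kcal/mol reaction energy in electronic energy between the minima at the two ends of the path at B3LYP-D3(BJ)/def2-SVP in the gas phase. The separated molecules come with a 33.5 kcal/mol reaction energy in electronic energy between the separate, relaxed molecules of the two sides at ωB97M-V/def2-TZVP//B3LYP-D3(BJ)/def2-SVP in the gas phase. The blind forecast of 6.0 kcal/mol for the reaction energy in electronic energy between the separate, relaxed molecules of the two sides at ωB97M-V/def2-TZVP//B3LYP-D3(BJ)/def2-SVP in the gas phase was 27.5 kcal/mol too low.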